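`CCC(=O)N1C[C:3](=[O+:4][O-:6])C1`

Which bonds have to be made and broken between C3, O4 and O6 in `CCC(=O)N1C[C:3](=[O+:4][O-:6])C1>>CCC(=O)N1C[C:3]2(C1)[O:4][O:6]2`?

As drawn, from left to right, this step is a closure of a carbonyl oxide to a dioxirane.

C3-O6 is the one bond that forms, and C3-O4 drops to a single bond. The drawing shows no bond that breaks.

What carries the reacting atoms? The reactant is built on a four-membered ring of one nitrogen and three carbons. The nitrogen bears a propanoyl group as an amide. C3 is bonded to two ring methylene groups, each of which is bonded to that nitrogen.

Where do the formal charges stand? C3 bears a double bond to O4, which carries the positive charge. O4 bears O6, a terminal oxygen bonded to O4 alone, which carries the negative charge.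

What is new in the product? C3, O4 and O6 now make a three-membered ring, and the formal charges are gone. C3 bears two single bonds to oxygen and is the spiro atom shared by the new ring and the four-membered ring.

Counted from the reactant at its lowest located minimum: electronic energies, gas phase, geometries from B3LYP-D3(BJ)/def2-SVP throughout.

This step's barrier is 20.2 kcal/mol at M06-2X/def2-TZVP and 17.2 kcal/mol at ωB97M-V/def2-TZVP: it moves by -3.0 kcal/mol.

In its class the 32 steps computed alike have a median move of -2.5 kcal/mol; eight of ten of those steps lie between -2.8 kcal/mol and -2.3 kcal/mol: this step lies under the lower end of that span.

Take what M06-2X/def2-TZVP gives for the barrier of a next step computed alike, add the class's median, and the result estimates the ωB97M-V/def2-TZVP barrier within an allowance of 0.3 kcal/mol: of the steps counted, eight of ten or more bear that out.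

With nothing added this step's barriers at M06-2X/def2-TZVP and at ωB97M-V/def2-TZVP lie 3.0 kcal/mol apart; adding the median gives 17.7 kcal/mol and leaves 0.5 kcal/mol: outside the allowance.

None of the 32 steps counted is this step.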